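What does this ring carry at its reacting atoms, and which bonds change as it comes apart?

Start from the drawing: `C[C@:5]1(c2cc(F)cc(F)c2)[CH:6]=[CH:8][CH2:3][S:4]1(=O)=O>>C/[C:5](c1cc(F)cc(F)c1)=[CH:6]\[CH:8]=[CH2:3].O=[S:4]=O`.

As drawn, from left to right, this step is a cheletropic loss of sulfur dioxide from a 3-sulfolene to a diene.

Look at the sulfur. S4 carries two oxo oxygens and sits in a five-membered ring with C5, C6, C8 and C3. C3 is a methylene carbon, bonded to S4 and C8. C5 is bonded to S4 and C6, and it also carries a methyl group and a phenyl ring with two fluorines, each meta to the ring carbon attached to C5. The drawing makes C5 a stereocentre. C6 and C8 each carry one hydrogen and share the double bond of the ring.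

Now the changes. Two bonds break, C5-S4 and C3-S4, and S4 departs with its two oxygens as sulfur dioxide. The carbons C5, C6, C8 and C3 make up the open chain of the diene. In that chain C5-C6 rises to a double bond, C8-C3 rises to a double bond, and C6-C8 drops to a single bond. C3 ends as a terminal methylene. C5 ends as an alkene carbon with the methyl group and the difluorophenyl group on it, and the diene has no stereocentre. Across C5-C6 the diene is drawn with the methyl group cis to C8.

No structure was relaxed in a solvent model: each such model acts on the gas-phase geometries as they are; one level serves throughout, B3LYP-D3(BJ)/def2-SVP, and the energies are electronic; the zero of every barrier is the reactant at its lowest located minimum.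

For this step a barrier of 18.0 kcal/mol in the gas phase stands beside one of 18.7 kcal/mol in a conductor-like polarizable continuum model of toluene: a change of +0.7 kcal/mol.

Looking at all 494 counted steps of this class, the median shift of the barrier is +0.7 kcal/mol; eight of ten lie between +0.1 kcal/mol and +1.2 kcal/mol; this step belongs to those counted and lies within that span.

Should a further step of the class come up, its barrier in the gas phase plus 0.7 kcal/mol stands for the one in the conductor-like model of toluene; the margin that goes with the estimate is 0.6 kcal/mol, the span's greatest distance from the median; no error of a continuum model is in that margin, only the spread of the shift; at 0.6 kcal/mol the margin is over half of the median's 0.7 kcal/mol: the rule says which way the barrier shifts rather than how far.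

For the step at hand, 18.0 kcal/mol plus 0.7 kcal/mol gives 18.7 kcal/mol, the very value computed in the conductor-like model of toluene, to the tenth; with nothing added the gap would be 0.7 kcal/mol. B3LYP-D3(BJ)/def2-SVP puts this step's gas-phase barrier too low: on the same geometries ωB97M-V/def2-TZVP gives 32.4 kcal/mol.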